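Look at the two structures with me, beginning where the forecaster began. The forecaster thought at once of the fused product: a four-membered ring with one oxygen, sharing an edge with a three-membered ring that holds the nitrogen. Let us read the same drawings ourselves before we go on with that reasoning.

The reactant is `C/[CH:3]=[C:5](\O)N[C:6](O)=[O:7]`. What do you see in it? C3 carries a methyl group and is doubly bonded to C5. C5 carries a hydroxyl group and the nitrogen. That same nitrogen is bonded to C6, and C6 bears a hydroxyl group of its own and the doubly bonded O7. The product is `C[CH:3]1[O:7][C:6]2(O)N[C:5]21O`. Two bonds form: C6-C5 closes the three-membered ring through the nitrogen, and C3-O7 closes the four-membered ring. In the drawings C5-C3 drops to a single bond, and C6-O7 drops to a single bond as well. The reacting atoms C3, C5, C6 and O7 make up a ring of four atoms at the transition state.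

Now back to the forecast. The forecaster reasoned that so tightly fused a bicyclic frame should lie high above the open reactant. From this it inferred that the transition state should come late, with both forming bonds already rather short. The forecaster mistakenly argued that C5 joining the carbonyl carbon C6 would suit the polarity of both ends, when in fact the hydroxyl group and the nitrogen make C3, not C5, the nucleophilic end of the alkene. It thought that C3 joining the carbonyl oxygen O7 would be the unnatural pairing. The forecaster reasoned that the nitrogen tether would force a twisted four-centre arrangement. It also judged that a thermal closure of this kind would lack good orbital overlap, so a very high barrier was expected. For the geometry the forecaster pictured C6-C5 as partly formed, and it expected C3-O7 to be slightly the shorter of the two distances.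

So much for what the structures alone suggested. What does the saddle point look like? Take the carbon-carbon contact to begin with: the optimised structure has C6-C5 at 1.65 Å at the transition state. On that distance, the forecast of 2.12 Å for C6-C5 came out 0.47 Å too long. For reference, the finished ring shows C6-C5 at 1.49 Å at the product end of the path. And the carbon-oxygen contact? There the saddle point shows C3-O7 at 2.05 Å at the transition state. The forecast of 1.95 Å for C3-O7 came out 0.10 Å too short, which counts as a hit. But the guess that C3-O7 would be the shorter of the two distances does not hold. In the finished oxetane ring you find C3-O7 at 1.47 Å at the product end of the path.

Lengths are one way of looking at a bond; bond orders are another. A word on definitions: the charges are IAO charges and the bond orders are of Wiberg's kind, in the IAO basis, at B3LYP-D3(BJ)/def2-SVP. How far has each new bond come? By this count C6-C5 has covered 65% of the way to its product bond order at the transition state, and C3-O7 has covered 42% of the way to its product bond order. The other two bonds of the four-atom ring show a bond order of 1.15 for C5-C3 and a bond order of 1.22 for C6-O7. As an average, the two forming bonds have made 53% of their change in bond order on average. The calculation also assigns a synchronicity of 0.78 at the transition state, and the path has a single stage. Where along the path does this place the saddle point? The blind forecast that the transition state would be late does not hold: the transition state is central.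

That leaves the energies. You need the convention before any value: the level is ωB97M-V/def2-TZVP//B3LYP-D3(BJ)/def2-SVP in the gas phase and the energies are given in electronic energy, unless something else is named; a barrier is counted from the minimum at the reactant end of the path. How high does the bicyclic product lie? The two ends of the path are separated by a 54.4 kcal/mol reaction energy in electronic energy between the minima at the two ends of the path at ωB97M-V/def2-TZVP//B3LYP-D3(BJ)/def2-SVP in the gas phase. And how high is the climb to the four-atom ring? The calculation finds a 92.7 kcal/mol barrier in electronic energy above the minimum at the reactant end of the path at ωB97M-V/def2-TZVP//B3LYP-D3(BJ)/def2-SVP in the gas phase. As for the height, the blind forecast of 57.0 kcal/mol for the barrier in electronic energy above the minimum at the reactant end of the path at ωB97M-V/def2-TZVP//B3LYP-D3(BJ)/def2-SVP in the gas phase came out 35.7 kcal/mol too low.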